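The bonds to account for in `CC(C)C/[CH:5]=[CH:3]\[CH2:4][B:2](C)C>>CC(C)C[C@H:5]([B:2](C)C)[CH:3]=[CH2:4]` are B2-C5, which forms, and B2-C4, which breaks. As drawn, from left to right, this step is a 1,3-borotropic shift of an allylboron compound. Note to self, start with the reactant, `C[B:2](C)[CH2:4]/[CH:3]=[CH:5]\CC(C)C`: an open chain with a neutral, three-coordinate boron atom. B2 carries two methyl groups and the methylene carbon C4. C4 has two hydrogens and is bonded to C3. C3 has one hydrogen and is joined by the drawn double bond to C5. C5 also has one hydrogen, and its remaining substituent is an isobutyl group, attached through that group's own methylene carbon. The double bond is drawn cis: the isobutyl group and C4 stand on the same side of C3-C5. The three carbons C4, C3 and C5 are where all the bond changes happen, with C3 as the middle atom. B2 starts out on one end of this unit and ends up on the other. The two methyl groups stay on B2 throughout, and the isobutyl group stays on C5. Beside the two boron-carbon changes, the carbon skeleton has its own pair. C4-C3 rises to a double bond. C3-C5 drops to a single bond. New in the product, `[CH2:4]=[CH:3][C@H:5](CC(C)C)[B:2](C)C`, are the B2-C5 bond and a terminal double bond, with C4 now a methylene end. C5 now bears boron, hydrogen, the isobutyl group and the vinyl carbon C3: four different substituents, drawn with a defined configuration. Both barriers are electronic energies in the gas phase, counted from the reactant at its lowest located minimum, on geometries from B3LYP-D3(BJ)/def2-SVP. At M06-2X/def2-TZVP this step's barrier is 12.8 kcal/mol, at ωB97M-V/def2-TZVP 14.4 kcal/mol: a move by +1.6 kcal/mol. For that change the class's median is +1.6 kcal/mol over 87 steps computed alike; eight of ten lie between +1.2 kcal/mol and +1.8 kcal/mol; this step lies inside that span. What to allow for on a next step of this class computed alike: 0.4 kcal/mol around the barrier at M06-2X/def2-TZVP with the class's median added, as in eight of ten or more of these steps. On this step itself 12.8 kcal/mol with the median added gives 14.4 kcal/mol, 0.0 kcal/mol from the 14.4 kcal/mol at ωB97M-V/def2-TZVP: within that allowance; without the median added the miss is 1.6 kcal/mol; this step is itself among the 87 steps counted.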